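The question is which bonds change when this alpha-oxoketene reacts with this alkyne, and what margin its barrier offers for a further reaction of the same class.

In `CC(C)[C:5](=[O:7])[CH:1]=[C:4]=[O:8].C[C:6]#[CH:2]>>CC(C)[c:5]1[o:7][c:6](C)[cH:2][c:4](=[O:8])[cH:1]1`, an isopropyl group sits on the carbonyl carbon C5, a methyl group sits on the alkyne carbon C6, and one hydrogen sits on each of C1 and C2.

The step drawn here, read from left to right, is a [4+2] cycloaddition of an alpha-oxoketene with an alkyne to a 4H-pyran-4-one.

The first reactant, `CC(C)[C:5](=[O:7])[CH:1]=[C:4]=[O:8]`, is an open chain with two carbonyl-type units. C5 carries the ketone oxygen O7 by a double bond, and a single bond joins C5 to C1. C1 is double-bonded to C4, and C4 is double-bonded to O8, which makes up the ketene unit. C4 bears no hydrogen and no further carbon group. The four atoms O7, C5, C1 and C4 form the stretch of the chain that takes up the alkyne, with O7 at one end and C4 at the other.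

The second reactant, `[CH:2]#[C:6]C`, is a terminal alkyne with the triple bond C6-C2. Its two carbons differ: C6 bears the methyl group and C2 bears the hydrogen.

Two bonds form: O7-C6, joining the ketone oxygen to the methyl-bearing carbon, and C4-C2, joining the ketene carbon to the hydrogen-bearing carbon. No bond breaks. O7-C5 drops to a single bond, C1-C4 drops to a single bond, C5-C1 rises to a double bond, and C6-C2 drops to a double bond.

The product, `C[c:6]1[cH:2][c:4](=[O:8])[cH:1][c:5](C(C)C)[o:7]1`, has a new six-membered ring that holds O7 as its one ring oxygen. C4 is now a ring carbonyl carbon bearing O8, with C2 and C1 as its ring neighbours. O7 now bears both C5, with its isopropyl group, and C6, with its methyl group.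

Both barriers count from the separated molecules, at B3LYP-D3(BJ)/def2-SVP, with geometries and harmonic frequencies of that level, as ideal gases at 298.15 K and 1 atm each; in this class two molecules meet at the saddle point.

From electronic to Gibbs free energy a barrier adds three changes: zero-point energy, thermal enthalpy, and entropy times minus the temperature.

The barrier goes from 13.1 kcal/mol in electronic energy to 25.6 kcal/mol in free energy: by +12.5 kcal/mol.

Two molecules become one unit at the saddle point, so free motion turns into vibration: the entropy term alone comes to +12.0 kcal/mol.

239 reactions counted for the class: a median correction of +12.7 kcal/mol, four in five between +11.4 kcal/mol and +13.9 kcal/mol; here it lies inside that range.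

What to try on a further reaction of the class: add 12.7 kcal/mol, allow a margin of 1.3 kcal/mol; at least four cases in five stayed inside that.

For this reaction the sum is 25.8 kcal/mol, the computed barrier 25.6 kcal/mol: a gap of 0.2 kcal/mol, inside the margin.

How often such an estimate holds was counted on some computed cases of the class; for further cases it may hold less often.

With the geometries unchanged, a better level, ωB97M-V/def2-TZVP, gives this step an electronic barrier of 20.4 kcal/mol.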